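What has to happen for `CO/[C:4]([CH:8]=[CH2:3])=[CH:7]\COC/[CH:2]=[CH:1]/OC>>CO[C:4]1=[CH:8][CH2:3][C@@H:1](OC)[C@@H:2]2COC[C@H:7]12` to go, and how high is the barrier?

Start with the bonds. C3-C1 and C7-C2 form, and these are the two new bonds of the step. No bond breaks outright. C1-C2 drops to a single bond, C4-C7 drops to a single bond, and C3-C8 drops to a single bond. C8-C4 rises to a double bond. The reactant as drawn has three carbon-carbon double bonds, and the product has one.

Now find those atoms along the chain. C3 is the terminal methylene carbon, joined by a double bond to C8. C8 is joined by a single bond to C4, which carries a methoxy group and a double bond to C7. These four carbons, C3, C8, C4 and C7, form a diene with the methoxy group on an inner carbon. C7 carries one hydrogen and a methylene group. That methylene group is bound to an ether oxygen, and a second methylene group leads on from the oxygen to C2. C2 is joined by a double bond to C1, and C1 bears the other methoxy group. The diene and its partner double bond therefore belong to one molecule, linked by a tether of three atoms: carbon, oxygen, carbon.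

Follow the new bonds round. C7-C2 closes a five-membered ring made of C7, a methylene carbon, the oxygen, the other methylene carbon and C2. C3-C1 closes a six-membered ring of carbons alone: C1, C2, C7, C4, C8 and C3. The two rings share C7-C2. In the product, the one double bond left is C8-C4, and C4 keeps its methoxy group. C1 keeps the other methoxy group and is now a ring carbon beside C2. C1, C2 and C7 are stereocentres as drawn.

The drawn structures take us that far; the height of the barrier between them is a question for the calculation.

Each number in a solvent rests on single points at the gas-phase geometries, in electronic energy at B3LYP-D3(BJ)/def2-SVP, and is set against the gas phase; the barrier is counted from the minimum at the reactant end of the path; up to 0.5 kcal/mol counts as about the same. The calculation finds a barrier of 24.9 kcal/mol in the gas phase. The conductor-like model lowers the barrier by 0.6 kcal/mol in acetonitrile and lowers it by 0.3 kcal/mol in toluene: the second counts as about the same as in the gas phase. SMD lowers the barrier by 0.7 kcal/mol in acetonitrile and lowers it by 0.3 kcal/mol in toluene: the second counts as about the same as in the gas phase. Which of the two continuum models is used, the conductor-like one or SMD, moves the barrier by no more than 0.5 kcal/mol for either solvent. The charges are IAO charges. The labelled atoms are the diene carbons C3, C8, C4 and C7 and the carbons C1 and C2 of the partner double bond as drawn: at them C3-C1 and C7-C2 form, C8-C4 rises to a double bond, and C3-C8, C4-C7 and C1-C2 each drop to a single bond. Signs aside, the labelled atoms bear about as much charge at the transition state as at the reactant end of the path. Take 100 steps computed alike whose labelled atoms bear about as much charge, signs aside, at the transition state: acetonitrile in the conductor-like model lowers the barrier in 46 of them, leaves it about the same in 36 and raises it in 18; this step is among the 46 with the lower barrier; in SMD acetonitrile lowers this step's barrier.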